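`C=[C:5]=[N:2][C:7](N)(O)[C:9](C)=O`

C9-C5 has to form and C7-C9 has to break. The labelled reaction is `C=[C:5]=[N:2][C:7](N)(O)[C:9](C)=O>>C=[C:5](/[N:2]=[C:7](\N)O)[C:9](C)=O`.

The steps of one class all share one pattern of changing bonds between the same elements; in this step a carbon-carbon bond forms, a carbon-carbon bond breaks, a carbon-nitrogen single bond becomes a double bond and a carbon-nitrogen double bond becomes a single bond; the members are steps that start from one molecule, taken from two public data sets and computed anew.

For the class it counts which bonds change and which of them share an atom, nothing else in the molecule; no member has more than 10 non-hydrogen atoms.

What is the starting molecule? It is one open chain. A terminal methylene carbon is doubly bonded to C5, and C5 is doubly bonded to N2, which places C5 between two double bonds. N2 has a single bond to C7 and bears no hydrogen. C7 is a saturated carbon with four neighbours: N2, an amino group, a hydroxyl group and C9. C9 is the carbon of a ketone, with a methyl group and a carbonyl oxygen.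

Which atoms carry the change? The chain C5, N2, C7, C9 holds all four changing bonds. At the saddle point these atoms form a ring of four atoms.

What is new in the product? C9-C5 forms and C7-C9 breaks, C7-N2 rises to a double bond and C5-N2 drops to a single bond. C5 now bears the methylene end, N2 and the ketone carbon C9, and C7 bears the amino group, the hydroxyl group and its double bond to N2.

One level throughout, B3LYP-D3(BJ)/def2-SVP, gas phase, geometries and harmonic frequencies included; in this class one molecule passes through the saddle point; each barrier is taken from the minimum at the reactant end of the path.

A barrier with zero-point energy is the electronic barrier plus the change in the energy that vibrations retain at absolute zero.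

A correction of -1.3 kcal/mol leads from this step's barrier of 67.0 kcal/mol in electronic energy to 65.7 kcal/mol with zero-point energy.

The class is counted over 139 steps: their median correction is -2.6 kcal/mol, and four in five of them fall between -3.7 kcal/mol and -1.7 kcal/mol; the step told here lies over that range.

The rule to carry over: electronic barrier less 2.6 kcal/mol gives the barrier with zero-point energy, within 1.1 kcal/mol for at least four in five counted steps.

For this step the median correction gives 64.4 kcal/mol, the computed barrier 65.7 kcal/mol: a gap of 1.3 kcal/mol, outside the margin. This step's electronic barrier is better taken from ωB97M-V/def2-TZVP, which on the same geometries gives 74.1 kcal/mol.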